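Take the drawing and start with what is attached to the atoms that react: `COC[C@:8]1(c2ccccc2)[CH2:9][C:4](=O)[O:2]1>>COC[C:8](c1ccccc1)=[O:2].O=[C:4]=[CH2:9]`. C8 carries a phenyl group and a methoxymethyl group, bears no hydrogen, and is the one stereocentre in the starting material. The phenyl ring is bonded straight to C8, while the methoxy oxygen stands one carbon away from it, linked through the methylene of the methoxymethyl group. C9 is a plain methylene carbon with two hydrogens and no other group on it. C4 is the carbonyl carbon of the ester and keeps its carbonyl oxygen throughout. O2 is the ester oxygen, and it has no substituent beyond its two ring neighbours.

The step drawn here, read from left to right, is a [2+2] cycloreversion of a beta-lactone to a ketene and a carbonyl compound.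

The starting material, `COC[C@:8]1(c2ccccc2)[CH2:9][C:4](=O)[O:2]1`, holds a four-membered ring. Walking round it from the substituted carbon, the ring runs C8, C9, C4, O2 and back to C8. Two bonds on opposite edges of that ring break: C9-C8 breaks, and O2-C4 breaks. No new bond appears between atoms that were apart in the starting material. The other two edges stay joined and each gains a second bond: C9-C4 rises to a double bond, and C8-O2 rises to a double bond.

That cuts the molecule into two fragments, and neither keeps the four-membered ring. One fragment is the ketone `COC[C:8](=[O:2])c1ccccc1`. Its carbonyl carbon is C8, its carbonyl oxygen is O2, and the phenyl and methoxymethyl groups stay on C8 just as they were, so the stereocentre is gone. The other fragment is ketene, `[CH2:9]=[C:4]=O`, in which C9 keeps its two hydrogens and C4 keeps the oxygen it carried as the ester carbonyl. All the substituents of the starting material end up on the ketone, and the ketene carries none of them.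

Energies are electronic, at B3LYP-D3(BJ)/def2-SVP in the gas phase, counted from the minimum at the reactant end of the path; how far a bond has come means the share made of its change in Wiberg bond order between the path's two ends. The barrier comes to 48.6 kcal/mol, the reaction energy to +21.5 kcal/mol. The saddle point in numbers: C9-C8 2.35 Å (bond order 0.30) and O2-C4 1.68 Å (bond order 0.53). 59%: so far, on the mean, the two breaking bonds have come at the saddle point; over 143 steps of the class, computed alike, the median is 62%, and the middle eight tenths run from 55% to 68%: this step lies inside that span. These steps split at their median reaction energy, +25.4 kcal/mol: the less uphill half has its saddle points at a median of 57%, the other half at 65%: in this class the bonds have come less far at the saddle points of the less uphill steps; this step is of the less uphill half. Three classes, computed alike and ordered by their median reaction energies, each with that median and, behind it, the median of how far the bonds have come at its saddle points: 145 steps of the kind a 1,3-dipolar cycloaddition of an azide to an alkyne: -66.6 kcal/mol, 22%; 97 steps of the kind a transfer of two hydrogens from an amine borane to a carbonyl group: -15.3 kcal/mol, 38%; this step's own class, 143 steps: +25.4 kcal/mol, 62%.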